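On the left of `CC(=O)c1ccc([C:7]#[N+:9][S-:1])cc1.C[C:4]#[C:2]Br>>CC(=O)c1ccc(-[c:7]2[n:9][s:1][c:4](C)[c:2]2Br)cc1`, C7 bears a six-membered carbon ring with an acetyl group in the para position, C4 bears a methyl group, and C2 bears a bromine atom. As drawn, from left to right, this step is a 1,3-dipolar cycloaddition of a nitrile sulfide to an alkyne.

The first molecule carries a chain of three atoms, C7, N9 and S1. A triple bond joins C7 to N9, and a single bond joins N9 to S1. N9 has a formal positive charge, and S1, at the end of the chain, has a formal negative charge. The six-membered ring is attached to C7 through one ring carbon, and the acetyl group stands on the ring carbon opposite that attachment. The carbon and oxygen of its carbonyl group are unchanged between the two sides of the reaction. The second molecule is an alkyne with a triple bond between C2 and C4. Neither alkyne carbon bears a hydrogen: bromine on C2 and methyl on C4 are their only substituents.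

Two bonds form, both between the molecules. C7-C2 forms between the ring-bearing carbon of the chain and the bromine-bearing carbon of the alkyne. S1-C4 forms between the sulfur and the methyl-bearing carbon. In a Kekulé drawing of the product, C7-N9 drops to a double bond and C2-C4 drops to a double bond. The product, `CC(=O)c1ccc(-[c:7]2[n:9][s:1][c:4](C)[c:2]2Br)cc1`, is neutral at every atom as drawn. New in it is a five-membered ring of C7, N9, S1, C4 and C2, in which C7 bears the acetyl-substituted ring, C2 the bromine and C4 the methyl group.

B3LYP-D3(BJ)/def2-SVP, gas phase, for energies, geometries and harmonic frequencies alike; in this class two molecules meet at the saddle point, and both barriers count from the separated molecules. Vibrations keep half a quantum each even at absolute zero: the zero-point energy; its change on the way to the saddle point goes into the barrier. In electronic energy 9.3 kcal/mol, with zero-point energy 9.7 kcal/mol: this reaction's correction comes to +0.4 kcal/mol. 337 reactions counted for the class: a median correction of +0.5 kcal/mol, four in five between +0.3 kcal/mol and +0.8 kcal/mol. For a further reaction of the class: its electronic barrier plus 0.5 kcal/mol, margin 0.3 kcal/mol: enough in at least four of five counted reactions. Here: 9.8 kcal/mol by the sum, 9.7 kcal/mol by the calculation: 0.1 kcal/mol apart, inside the margin.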